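`CC(=O)[C@@H:4](C)[CH2:5][N+:6](C)(C)[O-:7]`

H4-O7, H4-C4 and C5-N6 are the bonds to be made and broken in `CC(=O)[C@@H:4](C)[CH2:5][N+:6](C)(C)[O-:7]>>CC(=O)[C:4](C)=[CH2:5].C[N:6](C)[OH:7]`. The step drawn here, read from left to right, is a Cope elimination. The left side holds a single molecule, `CC(=O)[C@@H:4](C)[CH2:5][N+:6](C)(C)[O-:7]`, a ketone with an amine oxide in its side chain. N6 bears a positive formal charge and O7, the oxygen bonded to it, bears a negative one. C4 stands next to the ketone carbonyl and is a stereocentre; H4 is the hydrogen on it, and C5, a methylene carbon, links it to N6. The right side holds two separate molecules. One is the enone `[CH2:5]=[C:4](C)C(C)=O`, which contains C4 and C5. The other is dimethylhydroxylamine `C[N:6](C)[OH:7]`, which contains N6 and O7. H4-O7 is the new bond, and it turns the negatively charged oxygen into a neutral hydroxyl group. H4-C4 breaks, taking the hydrogen away from the carbon framework. C5-N6 breaks as well, and this is the link whose loss divides the one molecule into two. C4-C5 rises to a double bond, with C5 as its methylene end, and that double bond stands directly next to the ketone carbonyl. C4 is no longer a stereocentre on the product side, and N6 carries no formal charge there. Throughout this class one molecule becomes two; each reaction energy is the difference between the separate, relaxed molecules of the two sides: what the product side has, less what the reactant side has; everything here is at B3LYP-D3(BJ)/def2-SVP in the gas phase, the geometries and harmonic frequencies too. The correction of this step is -4.2 kcal/mol: its reaction energy is 4.8 kcal/mol in electronic energy and 0.6 kcal/mol with zero-point energy. The correction is a change in zero-point energy, the energy that every vibration keeps even at absolute zero: two molecules made from one have fewer vibrations together than the one had. Across all classes, over 8,144 computed steps in which one molecule becomes two (none larger than 24 non-hydrogen atoms), the correction has a median of -3.8 kcal/mol, and four in five lie between -5.0 kcal/mol and -2.4 kcal/mol; for any such step of a class not counted here: take 3.8 kcal/mol off its electronic reaction energy; margin 1.4 kcal/mol. For the 66 steps counted in this class alone the correction has a median of -4.0 kcal/mol and spans -4.3 kcal/mol to -3.6 kcal/mol in four cases of five; the step told here stands inside that range. The class's rule gives a further step's reaction energy with zero-point energy as its electronic reaction energy less 4.0 kcal/mol, give or take 0.4 kcal/mol, that range's farthest reach from its median; such a margin covers the correction alone and says nothing of how accurate either reaction energy is. On this step, by the count of molecules alone, 4.8 kcal/mol less 3.8 kcal/mol gives 1.0 kcal/mol, 0.4 kcal/mol from the computed 0.6 kcal/mol: inside the count's margin of 1.4 kcal/mol. By the class's rule the estimate is 4.8 kcal/mol less 4.0 kcal/mol, or 0.8 kcal/mol: a gap of 0.2 kcal/mol to the computed 0.6 kcal/mol, inside that rule's margin of 0.4 kcal/mol; on this step the class's rule is the closer of the two.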